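`C[C:7](=[O:1])[CH:9]=[C:2]=[O:4].C[C:6](c1cccc(Cl)c1)=[O:5]`

Both reactions start from the same ketone, `C[C:6](=[O:5])c1cccc(Cl)c1`, and both end in the same kind of ring. The partner in each case is a ketene that carries a carbonyl group on C9. The product `C[C:7]1=[CH:9][C:2](=[O:4])[O:5][C@:6](C)(c2cccc(Cl)c2)[O:1]1` has a six-membered ring. That ring holds O1, C7, C9, C2, O5 and C6.

Two bonds form: O1-C6 and C2-O5. Inside the ring, O1-C7 drops to a single bond, C7-C9 rises to a double bond, C9-C2 drops to a single bond and C6-O5 drops to a single bond.

What differs is the group on C7: methyl in `C[C:7](=[O:1])[CH:9]=[C:2]=[O:4]`, trifluoromethyl in `[O:4]=[C:2]=[CH:9][C:7](=[O:1])C(F)(F)F`. C7 takes on no new neighbour of its own. It is bonded to O1, one end of a new bond, and to C9. What does the swap do to the barrier, to the transition state and to the energy of the whole step?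

Unless something else is named, an energy here is an electronic energy at ωB97M-V/def2-TZVP on geometries from B3LYP-D3(BJ)/def2-SVP in the gas phase, and a barrier is counted from the separated molecules. For the barrier, going from the trifluoromethyl member to the methyl member raises the barrier in electronic energy above the separated molecules at ωB97M-V/def2-TZVP//B3LYP-D3(BJ)/def2-SVP in the gas phase by 1.9 kcal/mol, from 1.8 kcal/mol to 3.7 kcal/mol.

Now the two transition states. Charges are IAO charges and bond orders are Wiberg bond orders in the IAO basis, at B3LYP-D3(BJ)/def2-SVP. Where on the path do they stand? The transition state is early in both members.

The varied group hangs on the atom that carries O1. The next bond to ask about is O1-C6, and then C2-O5 at the ketene end. How far has each come, and what charge sits on the atoms that react? The two members are about the same in the share of its change in bond order that O1-C6 has made, the share of its change in bond order that C2-O5 has made, the charge on O1, the charge on C2 and the charge on C6, all at the transition state.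

Which of the two new bonds has come further? C2-O5 is further along than O1-C6 at the transition state of the trifluoromethyl member.

The ketone oxygen, O5, ends up bonded to both C6 and C2. The trifluoromethyl member has a charge of -0.38 e on O5 at the transition state of the trifluoromethyl member, and the methyl member has a charge of -0.40 e on O5 at the transition state of the methyl member.

Where does the step end? The reaction energy in electronic energy between the separate, relaxed molecules of the two sides at ωB97M-V/def2-TZVP//B3LYP-D3(BJ)/def2-SVP in the gas phase for the trifluoromethyl member, -28.2 kcal/mol, and that for the methyl member, -28.9 kcal/mol, are about the same.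

How much does the effect on the barrier hang on the method? The barrier in electronic energy above the separated molecules at B3LYP-D3(BJ)/def2-SVP in the gas phase for the trifluoromethyl member, -4.0 kcal/mol, is lower than that for the methyl member, -2.1 kcal/mol.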